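The bonds to be made and broken here can be read off the labels of `N#C[C:5]#[N+:8][O-:4].COC(=O)[C:9](OC(C)=O)=[CH2:2]>>COC(=O)[C@:9]1(OC(C)=O)[O:4][N:8]=[C:5](C#N)[CH2:2]1`. As drawn, from left to right, this step is a 1,3-dipolar cycloaddition of a nitrile oxide to an alkene. Two bonds have to be made, C5-C2 and O4-C9, and none of the drawn bonds has to be broken outright. Two others change order as drawn: C5-N8 drops to a double bond and C2-C9 drops to a single bond.

The nitrile oxide `N#C[C:5]#[N+:8][O-:4]` is an unbranched chain of five heavy atoms. Read from one end, it runs through the nitrogen and carbon of the cyano group, then C5, N8 and O4. C5 carries the cyano group and is triple-bonded to N8. N8 bears a formal positive charge and O4 a formal negative charge, and O4 is bonded to N8 alone. The two atoms that take new bonds are C5 and O4, the ends of the three-atom unit, and N8 between them takes none.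

The alkene `COC(=O)[C:9](OC(C)=O)=[CH2:2]` has two quite different ends. C2 is a methylene end with two hydrogens and no other group. C9 has no hydrogen and carries two groups: the methyl ester through its carbonyl carbon and the acetoxy group through its oxygen. As drawn, C5 pairs with the methylene end C2, and O4 pairs with the substituted carbon C9. The cyano, ester and acetoxy groups take no part in the bond changes.

The product `COC(=O)[C@:9]1(OC(C)=O)[O:4][N:8]=[C:5](C#N)[CH2:2]1` has a new five-membered ring made of O4, N8, C5, C2 and C9, and it carries no formal charges. C5 now bears the cyano group, C2 and a double bond to N8. C2 is a ring methylene, and C9 bears O4, C2, the ester group and the acetoxy group. C9 is a stereocentre, drawn as one hand.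

B3LYP-D3(BJ)/def2-SVP for energies, geometries and harmonic frequencies alike, ideal gases at 298.15 K and 1 atm each; in this class two molecules meet at the saddle point, and barriers count from the separated molecules. From electronic to Gibbs free energy a barrier adds three changes: zero-point energy, thermal enthalpy, and entropy times minus the temperature. In electronic energy 6.8 kcal/mol, in free energy 17.7 kcal/mol: this reaction's correction comes to +10.9 kcal/mol. By itself the entropy term is +11.3 kcal/mol: two molecules that moved freely are one unit at the saddle point, and that motion is now vibration. 1,460 reactions of the class are counted: their median correction is +13.2 kcal/mol, and four of five run from +11.6 kcal/mol to +14.5 kcal/mol; here it lies under that range. Among these reactions a correction of +13.2 kcal/mol brought the electronic barrier to the one in free energy, within a margin of 1.6 kcal/mol, in at least four cases in five. Here: 20.0 kcal/mol by the sum, 17.7 kcal/mol by the calculation: 2.3 kcal/mol apart, outside the margin.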